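`Clc1ccccc1[N:2]=[N+:5]=[N-:7].FC(F)C[C:1]#[CH:6]`

The bonds to make are N2-C6 and N7-C1, and for the 2-chlorophenyl member the whole reaction is `Clc1ccccc1[N:2]=[N+:5]=[N-:7].FC(F)C[C:1]#[CH:6]>>FC(F)C[c:1]1[n:7][n:5][n:2](-c2ccccc2Cl)[cH:6]1`. The alkyne `[CH:6]#[C:1]CC(F)F` is the same in both reactions, with C6 and C1 joined by a triple bond and the side chain with its two fluorines on C1. The azide is what changes: `Clc1ccccc1[N:2]=[N+:5]=[N-:7]` carries 2-chlorophenyl on N2, and `C[N:2]=[N+:5]=[N-:7]` carries methyl on N2. N2 is one end of the new bond N2-C6, so the group that was swapped sits directly on an atom that gains a bond. N5 lies between N2 and N7, and N7 takes up the other new bond, N7-C1.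

Swapping methyl for 2-chlorophenyl on that nitrogen leaves a few plain questions for anyone planning this coupling. Does the barrier move at all, and in which direction? Does the new group change how far N2-C6 has come at the transition state? Does N7-C1, at the other end of the azide, answer to it? And where does each reaction end up?

For the energies, unless something else is named, barriers are counted from the separated molecules and given in electronic energy, in the gas phase, at ωB97M-V/def2-TZVP//B3LYP-D3(BJ)/def2-SVP. In the calculation, going from the methyl member to the 2-chlorophenyl member lowers the barrier in electronic energy above the separated molecules at ωB97M-V/def2-TZVP//B3LYP-D3(BJ)/def2-SVP in the gas phase by 1.5 kcal/mol, from 19.2 kcal/mol to 17.7 kcal/mol.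

Now the transition states, one member at a time. On the bonds, by bond order is meant the Wiberg bond order in the IAO basis, at B3LYP-D3(BJ)/def2-SVP. Start with N2-C6, the bond at the nitrogen that carries the group, and set it against N7-C1 in the methyl member. N2-C6 and N7-C1 are about equally far along at the transition state of the methyl member. Next comes the other azide: at the transition state of the 2-chlorophenyl member, N7-C1 and N2-C6 are about equally far along. Set side by side, the two members are about the same in the mean share of their change in bond order that the two forming bonds have made, the share of its change in bond order that N2-C6 has made, the share of its change in bond order that N7-C1 has made and the synchronicity, all at the transition state.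

Where on the path does the saddle point sit? The transition state is early in both members.

Where does each reaction end? In the computed energies, the reaction energy in electronic energy between the separate, relaxed molecules of the two sides at ωB97M-V/def2-TZVP//B3LYP-D3(BJ)/def2-SVP in the gas phase for the methyl member, -77.2 kcal/mol, is lower than that for the 2-chlorophenyl member, -75.0 kcal/mol.

One further pair of barriers belongs beside that: the barrier in electronic energy above the separated molecules at B3LYP-D3(BJ)/def2-SVP in the gas phase for the methyl member, 13.3 kcal/mol, and that for the 2-chlorophenyl member, 12.5 kcal/mol, are about the same.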